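Look at the reaction as drawn for the (methoxycarbonyl)methyl member: `COC(=O)C[C:6](=[O:8])[CH:7]=[C:1]=[O:3].[CH2:5]=[O:10]>>COC(=O)C[C:6]1=[CH:7][C:1](=[O:3])[O:10][CH2:5][O:8]1`. What sits on the reacting atoms? C1 is the ketene carbon, and it carries O3 and a bond to C7. C6 carries O8 and the (methoxycarbonyl)methyl group, an ester at the end of a methylene. Formaldehyde brings C5 and O10. Now you compare the partner case: `FC(F)(F)[C:6]([CH:7]=[C:1]=[O:3])=[O:8].[CH2:5]=[O:10]>>FC(F)(F)[C:6]1=[CH:7][C:1](=[O:3])[O:10][CH2:5][O:8]1`. What has changed? Only the group on C6, which is now trifluoromethyl.

Which bonds form? O8-C5 and C1-O10. The product as drawn holds a six-membered ring. C6 itself gains no new neighbour, but it stands right beside O8, an atom that gains a bond.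

What would you expect from the structures alone? The forecaster reasoned that the attack of O10 on C1 would be the decisive event. The forecaster argued that a trifluoromethyl group directly on C6 would pull density out of the conjugated system more strongly than a methylene bearing an ester. It reasoned that C1 would then be the more electrophilic site. The same group should make O8 a poorer donor toward C5. The forecaster judged that the activation at C1 would outweigh this. The forecaster expected the trifluoromethyl member to have the lower barrier, by a moderate margin.

For the energies, barriers are counted from the separated molecules; unless something else is named they are given in electronic energy, in the gas phase, at ωB97M-V/def2-TZVP//B3LYP-D3(BJ)/def2-SVP. The blind forecast that the trifluoromethyl member would have the lower barrier holds: the barrier in electronic energy above the separated molecules at ωB97M-V/def2-TZVP//B3LYP-D3(BJ)/def2-SVP in the gas phase for the trifluoromethyl member, 2.3 kcal/mol, is lower than that for the (methoxycarbonyl)methyl member, 3.6 kcal/mol. On the size of the gap, the blind forecast of 2.5 kcal/mol for the gap by which the trifluoromethyl member would lie below the other, both barriers taken in electronic energy above the separated molecules at ωB97M-V/def2-TZVP//B3LYP-D3(BJ)/def2-SVP in the gas phase, came out 1.2 kcal/mol too large, which counts as a hit. Seen from the (methoxycarbonyl)methyl member, the barrier in electronic energy above the separated molecules at ωB97M-V/def2-TZVP//B3LYP-D3(BJ)/def2-SVP in the gas phase of the (methoxycarbonyl)methyl member lies 1.3 kcal/mol above that of the trifluoromethyl member. Beside it, the barrier in electronic energy above the separated molecules at B3LYP-D3(BJ)/def2-SVP in the gas phase for the (methoxycarbonyl)methyl member, -1.9 kcal/mol, is higher than that for the trifluoromethyl member, -3.1 kcal/mol.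

Now go to the transition state of each member. By bond order is meant the Wiberg bond order in the IAO basis, by charge the IAO charge, at B3LYP-D3(BJ)/def2-SVP. The changed group stands beside O8. The bond to ask about next is O8-C5. Set the two members side by side: O8-C5 at the transition state of the (methoxycarbonyl)methyl member, 2.16 Å, is shorter than that bond at the transition state of the trifluoromethyl member, 2.25 Å.

Now you compare the two new bonds inside each member. O8-C5 at the transition state of the (methoxycarbonyl)methyl member, 2.16 Å, is longer than C1-O10, 2.12 Å. At the transition state of the (methoxycarbonyl)methyl member, C1-O10 and O8-C5 are about equally far along. O8-C5 at the transition state of the trifluoromethyl member, 2.25 Å, is longer than C1-O10, 2.13 Å.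

What of the other reacting atoms? The two members are about the same in the C1-O10 distance, the charge on O8, the charge on C1, the charge on C5 and the charge on O10, all at the transition state. Where on the path do the two saddle points stand? The transition state is early in both members. And where does the step end? The reaction energy in electronic energy between the separate, relaxed molecules of the two sides at ωB97M-V/def2-TZVP//B3LYP-D3(BJ)/def2-SVP in the gas phase for the trifluoromethyl member, -34.1 kcal/mol, and that for the (methoxycarbonyl)methyl member, -35.0 kcal/mol, are about the same.

Does the O8-C5 distance at the transition state go along with the barrier here?

In this pair the lower barrier in electronic energy above the separated molecules at ωB97M-V/def2-TZVP//B3LYP-D3(BJ)/def2-SVP in the gas phase goes with the longer O8-C5 distance at the transition state.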